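`COC[C:6]1=[C:8](c2ccccc2)[O:7][C:4](=[O:10])[C:5]1=[O:1]`

Let me take the bonds one at a time. O7-C4 has to break. C4-C5 has to break. Those are the only two that go, and both end at C4, so C4 leaves the ring. O10 stays on C4. That pair departs as carbon monoxide, `[C-:4]#[O+:10]`. C4-O10 rises to a triple bond.

I write the whole reaction out: `COC[C:6]1=[C:8](c2ccccc2)[O:7][C:4](=[O:10])[C:5]1=[O:1]>>COC[C:6]([C:8](c1ccccc1)=[O:7])=[C:5]=[O:1].[C-:4]#[O+:10]`. The ring in `COC[C:6]1=[C:8](c2ccccc2)[O:7][C:4](=[O:10])[C:5]1=[O:1]` has five atoms. I walk round it by label. C6 carries the methoxymethyl group. C8 carries the phenyl group. C6 and C8 share the ring double bond. O7 joins C8 to C4. C4 holds O10 as a carbonyl. C5 holds O1 as a carbonyl and is bonded to C6. So C4 and C5 are two adjacent carbonyl carbons.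

What remains once C4 has left? An open chain, `COC[C:6](=[C:5]=[O:1])[C:8](=[O:7])c1ccccc1`. O7 stays on C8, and O7-C8 rises to a double bond. That gives the phenyl ketone. C6-C8 drops to a single bond. C5-C6 rises to a double bond, so C6, C5 and O1 make up a ketene end. The methoxymethyl group stays on C6. The phenyl group stays on C8. I count two breaks and no new bond between separate atoms. Everything else on my list is a change of order.

That leaves three things to settle. Do O7-C4 and C4-C5 change together or one after the other? Where along the path does the transition state lie? How high is it?

I fix my terms now. Barriers are counted from the minimum at the reactant end of the path; unless something else is named they are given in electronic energy, in the gas phase, at B3LYP-D3(BJ)/def2-SVP. Bond orders are Wiberg bond orders in the IAO basis and charges are IAO charges.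

I begin with the two ring bonds at C4. O7-C4 reaches half of its change at 27% of the stretch of the path in which the bonds change, and C4-C5 reaches half of its change at 41% of that stretch. What does the whole set of bond changes do? Along the path the bonds change in one stage.

Next I stop on the path and look at the distances from C4 to its two ring neighbours, with the energy beside them. At 50% of the stretch of the path in which the bonds change the electronic energy at B3LYP-D3(BJ)/def2-SVP in the gas phase is 33.6 kcal/mol above the minimum at the reactant end of the path, with O7-C4 at 2.09 Å (bond order 0.24), C4-C5 at 2.12 Å (0.33).

Where is the top, then? The transition state comes at 53% of the stretch of the path in which the bonds change, and judged by how far the bond changes have come, the transition state is late.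

How high is it? The calculation has a barrier in electronic energy above the minimum at the reactant end of the path at B3LYP-D3(BJ)/def2-SVP in the gas phase that comes to 33.7 kcal/mol. Right beside it stands a barrier in electronic energy above the minimum at the reactant end of the path at ωB97M-V/def2-TZVP//B3LYP-D3(BJ)/def2-SVP in the gas phase that comes to 31.7 kcal/mol.

Now I go on towards the product end. I look at the same two bonds once more, the pair that releases carbon monoxide from the open chain. At 99% of the stretch of the path in which the bonds change the electronic energy at B3LYP-D3(BJ)/def2-SVP in the gas phase is 29.4 kcal/mol above the minimum at the reactant end of the path, with O7-C4 at 2.50 Å (bond order 0.07), C4-C5 at 2.73 Å (0.04).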